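`C=C/[CH:9]=[N+:3](/C)[O-:8].CO/[CH:6]=[CH:2]/C#N`

How high is the barrier of this step at each level of theory, and how far does each value lie from the value at the level that supplied the geometries?

The ring of reacting atoms at the saddle point holds five atoms, C9, N3, O8, C2 and C6, in the step `C=C/[CH:9]=[N+:3](/C)[O-:8].CO/[CH:6]=[CH:2]/C#N>>C=C[C@@H:9]1[N:3](C)[O:8][C@@H:2](C#N)[C@@H:6]1OC`. The step drawn here, read from left to right, is a 1,3-dipolar cycloaddition of a nitrone to an alkene.

On the left, C9 carries a vinyl group and is double-bonded to N3. N3 carries a methyl group and the formal positive charge, and O8, attached to N3, carries the formal negative charge. The other molecule has the double bond C6-C2, with a methoxy group on C6 and a cyano group on C2. On the right, C9-C6 is a new bond and O8-C2 is a new bond, so two bonds form and a five-membered ring closes. C9-N3 drops to a single bond, and C6-C2 drops to a single bond. The saddle point between the two sides is endo, with the cyano group as the reference group.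

The saddle point and the minima on both sides were optimised at B3LYP-D3(BJ)/def2-SVP, and every other level here is a single point on those structures. What does the barrier come to at the level of the geometries? What do the other levels give for the same saddle point? What reaction energy does each level give? By how much does each barrier differ from the value at the level of the geometries?

What follows is electronic energy at B3LYP-D3(BJ)/def2-SVP in the gas phase, with each barrier counted from the separated molecules, wherever nothing else is named. For the geometry's own level, the calculation finds a barrier that comes to 19.3 kcal/mol in electronic energy above the separated molecules at B3LYP-D3(BJ)/def2-SVP in the gas phase.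

Now the single points, taken one functional after another and one basis set after another. The opening single point brings a barrier that comes to 28.3 kcal/mol in electronic energy above the separated molecules at B3LYP/6-31G(d)//B3LYP-D3(BJ)/def2-SVP in the gas phase. The next two levels share one functional and differ in basis set. The first of this pair yields a barrier that comes to 17.4 kcal/mol in electronic energy above the separated molecules at PBE0-D3(BJ)/def2-SVP//B3LYP-D3(BJ)/def2-SVP in the gas phase. Its partner yields a barrier that comes to 22.8 kcal/mol in electronic energy above the separated molecules at PBE0-D3(BJ)/def2-TZVP//B3LYP-D3(BJ)/def2-SVP in the gas phase. The final two levels also share one functional and differ in basis set. Here the first member brings a barrier that comes to 24.1 kcal/mol in electronic energy above the separated molecules at ωB97X-D/6-311+G(d,p)//B3LYP-D3(BJ)/def2-SVP in the gas phase. The second member brings a barrier that comes to 26.4 kcal/mol in electronic energy above the separated molecules at ωB97X-D/def2-TZVP//B3LYP-D3(BJ)/def2-SVP in the gas phase.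

Now the two ends of the step, in the same order of levels. The geometry's own level assigns the step a -10.1 kcal/mol reaction energy in electronic energy between the separate, relaxed molecules of the two sides at B3LYP-D3(BJ)/def2-SVP in the gas phase. The opening single point assigns it a -3.4 kcal/mol reaction energy in electronic energy between the separate, relaxed molecules of the two sides at B3LYP/6-31G(d)//B3LYP-D3(BJ)/def2-SVP in the gas phase. The next pair assigns it a -16.7 kcal/mol reaction energy in electronic energy between the separate, relaxed molecules of the two sides at PBE0-D3(BJ)/def2-SVP//B3LYP-D3(BJ)/def2-SVP in the gas phase and a -11.9 kcal/mol reaction energy in electronic energy between the separate, relaxed molecules of the two sides at PBE0-D3(BJ)/def2-TZVP//B3LYP-D3(BJ)/def2-SVP in the gas phase. The final pair assigns it a -13.9 kcal/mol reaction energy in electronic energy between the separate, relaxed molecules of the two sides at ωB97X-D/6-311+G(d,p)//B3LYP-D3(BJ)/def2-SVP in the gas phase and a -12.1 kcal/mol reaction energy in electronic energy between the separate, relaxed molecules of the two sides at ωB97X-D/def2-TZVP//B3LYP-D3(BJ)/def2-SVP in the gas phase.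

Each barrier can now be set against the value at the geometry's own level, with the levels in the same order. For the opening single point, going from B3LYP-D3(BJ)/def2-SVP to B3LYP/6-31G(d)//B3LYP-D3(BJ)/def2-SVP, in electronic energy in the gas phase, raises the barrier, counted from the separated molecules, by 9.0 kcal/mol. In the next pair, going from B3LYP-D3(BJ)/def2-SVP to PBE0-D3(BJ)/def2-SVP//B3LYP-D3(BJ)/def2-SVP, in electronic energy in the gas phase, lowers the barrier, counted from the separated molecules, by 1.9 kcal/mol. For the partner in that pair, going from B3LYP-D3(BJ)/def2-SVP to PBE0-D3(BJ)/def2-TZVP//B3LYP-D3(BJ)/def2-SVP, in electronic energy in the gas phase, raises the barrier, counted from the separated molecules, by 3.5 kcal/mol. In the final pair, going from B3LYP-D3(BJ)/def2-SVP to ωB97X-D/6-311+G(d,p)//B3LYP-D3(BJ)/def2-SVP, in electronic energy in the gas phase, raises the barrier, counted from the separated molecules, by 4.8 kcal/mol. For its second member, going from B3LYP-D3(BJ)/def2-SVP to ωB97X-D/def2-TZVP//B3LYP-D3(BJ)/def2-SVP, in electronic energy in the gas phase, raises the barrier, counted from the separated molecules, by 7.1 kcal/mol.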